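The groups on and next to the reacting atoms can be read from the drawing: `CCOC(=O)[CH2:1][C:5](C)(C)[S@:9](C)=[O:2]>>CCOC(=O)[CH:1]=[C:5](C)C.C[S:9][OH:2]`. The step drawn here, read from left to right, is a sulfoxide syn elimination. The reactant, `CCOC(=O)[CH2:1][C:5](C)(C)[S@:9](C)=[O:2]`, is a sulfoxide that also carries an ethyl ester group. C1 is a methylene carbon: it bears H1 and one further hydrogen, and it links the carbonyl carbon of the ester group to C5. C5 bears two methyl groups and is bonded to S9. S9 carries a methyl group and O2, the oxygen drawn doubly bonded to it, and the drawing specifies the configuration at this sulfur. H1 on C1 and O2 on S9 stand at the two ends of the chain C1, C5, S9. H1 passes from C1 to O2: the H1-C1 bond breaks and the H1-O2 bond forms. The C5-S9 bond breaks, S9-O2 drops to a single bond, and C1-C5 rises to a double bond. One product is the unsaturated ester `CCOC(=O)[CH:1]=[C:5](C)C`, with the ester group on C1 and the two methyl groups on C5. The other is methanesulfenic acid, `C[S:9][OH:2]`, in which S9 bears its methyl group and O2, and O2 bears the former H1. Barriers are told in electronic energy, at B3LYP-D3(BJ)/def2-SVP; nothing was optimised in a solvent model: the gas-phase geometries are kept, and the energy in such a model is computed on them as they are; each barrier stands above the reactant at its lowest located minimum. For this step the calculation gives a barrier of 16.3 kcal/mol in the gas phase and of 17.6 kcal/mol in a conductor-like polarizable continuum model of toluene: a change of +1.3 kcal/mol. Looking at all 127 counted steps of this class, the barrier shifts by a median of +1.1 kcal/mol, in eight of ten steps by +0.4 kcal/mol to +1.6 kcal/mol; this step is not one of the counted; it lies within that span. With a further step of the class in view, add 1.1 kcal/mol to the value in the gas phase, and the result estimates that step's barrier in the conductor-like model of toluene, the margin being 0.7 kcal/mol (so far does the span reach from its median); the margin tells how well the one medium's barrier can stand in for the other's, nothing on the continuum model's accuracy; the margin of this class is larger than half of its median shift (0.7 kcal/mol against 1.1 kcal/mol): in eight of ten counted steps the barrier shifts the same way, by +0.4 kcal/mol at one end and +1.6 kcal/mol at the other, so the class gives the direction and not the size. For the step at hand, 16.3 kcal/mol plus 1.1 kcal/mol gives 17.4 kcal/mol; in the conductor-like model of toluene the calculation finds 17.6 kcal/mol, a distance of 0.2 kcal/mol, inside the margin; the barrier in the gas phase, left as it is, lies 1.3 kcal/mol from the value computed in the conductor-like model of toluene. This step's gas-phase barrier is better taken from ωB97M-V/def2-TZVP, which on the same geometries gives 25.8 kcal/mol.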